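`[cH:3]1[c:5]([c:6](ccc1)[CH3:7])-[c:10]1[cH:2]nn2[c:9]1[n:8]cc(C(NCCOc1ccccc1)=O)c2C`

Start with what sits beside the moving bond, C5-C10, in this molecule: `[cH:3]1[c:5]([c:6](ccc1)[CH3:7])-[c:10]1[cH:2]nn2[c:9]1[n:8]cc(C(NCCOc1ccccc1)=O)c2C`

Around C5-C10, C3 bears a hydrogen, C6 bears a methyl group, C2 bears a hydrogen and C9 belongs to a fused ring. The ring holding C5 is a benzene ring, and the ring holding C10 is the five-membered half of a fused bicycle whose six-membered half carries N8, a second methyl group and an amide. That amide leads out through an ethyl link to a phenoxy group, far from C5-C10. The step is the passage of two linked aromatic rings through a common plane. In the flat form C6 lines up with C2, and C3 with C9. The neural network potential OrbMol v2 provided the energies and structures.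

The forecaster, working from the drawing alone, took the contact between the methyl group and the hydrogen on C2 as the main cost of the flat form. The five-membered ring splayed its outer bonds, the forecaster reasoned, which made that contact looser than in a comparable six-membered biaryl, and in-plane bending at C5 and C10 was thought to ease it further. On the other edge, the hydrogen on C3 faced C9 with N8 not far beyond, and that contact was judged mild, perhaps slightly attractive, the hydrogen being polarised toward the nitrogen. This flat arrangement was picked as the better of the two, as it kept the methyl group away from the crowded fusion side. Conjugation between the electron-rich five-membered ring and the phenyl ring was counted as energy recovered on flattening, which pushed the forecast barrier down further. For the minimum, the forecaster balanced methyl repulsion against that conjugation and settled on a twist somewhat below that of a typical ortho-methyl biaryl. The distant amide and phenoxyethyl chain were set aside as having little influence.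

Now the calculation. The potential was trained to match ωB97M-V in def2-TZVPD. First question for my notes: how far does the whole thing turn? The angle between the two ring planes is about 45° in the form it leaves, 0° in the transition structure and about 45° in the form it reaches. For the twist at the start the guess, 45°, equals what was computed. The dihedral angle C6-C5-C10-C9 is 180° at the saddle. How does the bond itself respond? At the transition state C5-C10 reads 1.48 Å; it is 1.47 Å in the form it leaves and 1.47 Å in the form it reaches. And the frame around it? The angle C5-C10-C2 stays at 130° throughout. Then the two edges. At the saddle point, where C6 meets C2, H7···H2 is down to 2.10 Å. On the edge where C3 faces C9, the closest contact at the transition state is H3···N8 at 2.21 Å. Now the energy. The scale is gas-phase electronic energy, from the first minimum. The turn costs a barrier of 2.3 kcal/mol. The barrier rests on one starting conformer. The end minus the start comes to 0.0 kcal/mol, and the two count as level. Back to the forecast: the guess of 3.8 kcal/mol for the barrier turned out 1.5 kcal/mol too high. Keep one boundary in mind. Only this passage was computed, not the one that brings C6 past C9.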